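Which bonds have to be made and broken in the step `[CH:5]#[N+:7][CH2-:6].CC(=O)O[CH:2]=[C:8](C)C>>CC(=O)O[C@H:2]1[CH:5]=[N:7][CH2:6][C:8]1(C)C`, and what barrier does that step carry? The step drawn here, read from left to right, is a 1,3-dipolar cycloaddition of a nitrile ylide to an alkene.

Two bonds have to be made, C5-C2 and C6-C8, and the drawn structures show none that breaks. C2-C8 drops to a single bond. The ylide, `[CH:5]#[N+:7][CH2-:6]`, is a chain of three heavy atoms: C5, N7 and C6. C5 carries one hydrogen and is joined to N7 by a triple bond. N7 bears a formal positive charge and is joined to C6 by a single bond. C6 is a methylene end with a formal negative charge. The two outer atoms of this chain, C5 and C6, are the carbons that take up the new bonds.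

The alkene, `CC(=O)O[CH:2]=[C:8](C)C`, is an ester of acetic acid whose oxygen is attached directly to the double bond between C2 and C8. C2 carries one hydrogen and the ester oxygen. C8 carries two methyl groups and no hydrogen. The pairing as drawn puts C5 on the oxygen-bearing carbon C2 and C6 on the dimethyl carbon C8. The carbonyl of the ester group stands outside the bonds that change.

The product, `CC(=O)O[C@H:2]1[CH:5]=[N:7][CH2:6][C:8]1(C)C`, is neutral and contains a new five-membered ring made of C2, C5, N7, C6 and C8. In that ring C2 bears its hydrogen and the ester oxygen, with a defined configuration as drawn. C5 bears its hydrogen and a double bond to N7, C6 is a neutral methylene group, and C8 is a quaternary carbon with its two methyl groups.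

Geometries from B3LYP-D3(BJ)/def2-SVP; on them electronic energies in the gas phase, barriers from the separated molecules. At B3LYP-D3(BJ)/def2-SVP this step's barrier is 8.8 kcal/mol, at B3LYP-D3(BJ)/def2-TZVP 10.8 kcal/mol: a move by +2.0 kcal/mol. Among the 104 steps of its class computed alike the median move is +1.8 kcal/mol; between +1.4 kcal/mol and +2.2 kcal/mol lie eight of ten: this step lies inside that span. In eight of ten or more of these steps the class's median, added to the barrier at B3LYP-D3(BJ)/def2-SVP, gave the barrier at B3LYP-D3(BJ)/def2-TZVP to within 0.4 kcal/mol: on a next step of the class computed alike allow for that much. On this step itself 8.8 kcal/mol with the median added gives 10.6 kcal/mol, 0.2 kcal/mol from the 10.8 kcal/mol at B3LYP-D3(BJ)/def2-TZVP: within that allowance; taken as it is, the barrier at B3LYP-D3(BJ)/def2-SVP misses that at B3LYP-D3(BJ)/def2-TZVP by 2.0 kcal/mol; this step is one of the 104 steps counted.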